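`CCC[C:6]#[N+:5][S-:3].FC(F)(F)[C:7]#[CH:4]`

Two bonds have to be made and none is broken outright: C6-C7 forms and S3-C4 forms, and in the same step the triple bonds C6-N5 and C7-C4 each drop to a double bond. The whole change is written `CCC[C:6]#[N+:5][S-:3].FC(F)(F)[C:7]#[CH:4]>>CCC[c:6]1[n:5][s:3][cH:4][c:7]1C(F)(F)F`.

The first reactant is `CCC[C:6]#[N+:5][S-:3]`. Its reacting unit is a chain of three atoms, C6, N5 and S3. C6 is triply bonded to N5, and N5 is singly bonded to S3. As drawn, N5 bears a formal positive charge and S3 a formal negative charge, so the molecule is neutral overall. C6 carries a straight propyl group, and S3 is terminal, with no further substituent.

The second reactant is `FC(F)(F)[C:7]#[CH:4]`, a terminal alkyne. Its two reacting atoms are C7 and C4, joined by the triple bond. C7 carries the trifluoromethyl group, and C4 carries a single hydrogen.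

The product is `CCC[c:6]1[n:5][s:3][cH:4][c:7]1C(F)(F)F`, an isothiazole. Its ring has five members: one sulfur, one nitrogen and three carbons. Going round it from S3, one meets N5, C6, C7 and C4, and then S3 again. The propyl group stays on C6, which is now a ring carbon next to N5. The trifluoromethyl group stays on C7, which stands between C6 and C4. The hydrogen stays on C4, the ring carbon next to S3. The propyl and trifluoromethyl groups therefore sit on neighbouring ring carbons. The carbons of both groups lie outside the ring. The two reactants give this single product, and every atom of both is retained in it.

For this reaction's class there is a card, counted over 59 reactions that we computed ourselves; as drawn, each is a 1,3-dipolar cycloaddition of a nitrile sulfide to an alkyne, and each has a path that joins its two ends; all of them are computed here along the path that bonds the substituted carbon of the alkyne to the carbon end of the dipole, and vary in the group on the nitrile sulfide's carbon and in the group on the triple bond. Energies are electronic energies at ωB97M-V/def2-TZVP//B3LYP-D3(BJ)/def2-SVP in the gas phase; a barrier counts from the separated molecules. The card's barriers have a median of 6.8 kcal/mol; eight of ten lie between 5.0 kcal/mol and 13.3 kcal/mol. The card's test on itself: each member is left out in turn and given the median of the others; the mean absolute error is 3.2 kcal/mol, and 37% of the estimates lie within two kcal/mol. For this reaction the estimate, the median of the other members, is 7.2 kcal/mol. Computed for this reaction itself, the barrier is 5.7 kcal/mol. That lies inside the span of the card's middle eight tenths. The estimate came out 1.5 kcal/mol too high, a miss smaller than the card's mean error of 3.2 kcal/mol. At the saddle point, for C6-C7 the card's middle eight tenths run from 2.31 Å to 2.45 Å, the card's estimate is 2.40 Å, the calculated length 2.41 Å; for S3-C4 the card's middle eight tenths run from 2.55 Å to 2.75 Å, the card's estimate is 2.65 Å, the calculated length 2.66 Å. Judged by how far the bond changes have come, the transition state is early.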